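Let us start with the fork, and it is an odd one. You have a single starting structure, `F/[CH:5]=[CH:7]/[O:6][CH2:4][CH:2]=[CH2:1]`, and a single product, `F[C@H:5]([CH2:1][CH:2]=[CH2:4])[CH:7]=[O:6]`. Both paths make and break the very same bonds. What differs is the shape of the ring that the reacting atoms form at the transition state: on one path it goes by the name boat, on the other by the name chair.

Read the bonds off the drawing with me. C5 carries the fluorine and is doubly bonded to C7. C7 is bonded to O6, O6 to C4, C4 to C2, and C2 is doubly bonded to the terminal carbon C1. Here is the whole change: `F/[CH:5]=[CH:7]/[O:6][CH2:4][CH:2]=[CH2:1]>>F[C@H:5]([CH2:1][CH:2]=[CH2:4])[CH:7]=[O:6]`. One bond, C5-C1, forms. One bond, O6-C4, breaks. Around them, C7-O6 rises to a double bond, and so the product holds an aldehyde group. C4-C2 rises to a double bond as well. C5-C7 drops to a single bond, and C2-C1 drops to a single bond. Count the atoms involved: C1, C2, C4, O6, C7, C5. In both shapes the reacting atoms form a ring of six atoms.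

What is open, then? How far has each of the two key bonds come at each saddle point? Do all six bonds change evenly? And how high is each barrier, counted from the common starting structure?

Before we talk about progress, one convention: bond orders are Wiberg bond orders in the IAO basis and charges are IAO charges, at B3LYP-D3(BJ)/def2-SVP.

Take the boat shape. Which of the two key bonds has come further there? According to the computed bond orders, at the boat transition state, C5-C1 is less advanced than O6-C4. Now the chair shape, and the same question. Here too the bond orders speak: O6-C4 is further along than C5-C1 at the chair transition state. Where along the way does each saddle point lie? In the calculation, the transition state is central in both paths.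

Now you need energies, and with them a second convention: unless something else is named, an energy here is an electronic energy at ωB97M-V/def2-TZVP on geometries from B3LYP-D3(BJ)/def2-SVP in the gas phase, and a barrier is counted from the reactant at its lowest located minimum.

Both paths end in the same molecule. What does the reaction energy come to? As computed, the reaction energy in electronic energy between the separate, relaxed molecules of the two sides at ωB97M-V/def2-TZVP//B3LYP-D3(BJ)/def2-SVP in the gas phase on the boat path, -22.1 kcal/mol, and that on the chair path, -22.1 kcal/mol, are about the same.

And the barriers from the common zero? The calculation finds that from the boat path to the chair path the barrier in electronic energy above the reactant at its lowest located minimum at ωB97M-V/def2-TZVP//B3LYP-D3(BJ)/def2-SVP in the gas phase goes down by 5.8 kcal/mol, from 35.1 kcal/mol to 29.3 kcal/mol. That brings us to the verdict: the chair path is favoured over the boat path, of the paths computed.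

What sets the two transition states apart? Begin with what they share, and you can then put it aside: the two paths are about the same in the mean share of their change in bond order that the two forming and breaking bonds have made, the charge on C5, the charge on O6, the charge on C4 and the charge on C1, all at the transition state. What is left is the evenness of the six changes, which the synchronicity describes. On that count, the synchronicity at the chair transition state, 0.72, is larger than that at the boat transition state, 0.61.

One last question. What do the barriers look like at the level of the geometries themselves? There, the barrier in electronic energy above the reactant at its lowest located minimum at B3LYP-D3(BJ)/def2-SVP in the gas phase on the chair path, 24.3 kcal/mol, is lower than that on the boat path, 28.8 kcal/mol.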